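Which bonds have to be made and broken between the labelled atoms in `COC(=O)[C:5](/[CH:8]=[N:4]/C(F)F)=[N+:9]=[N-:3]>>COC(=O)[c:5]1[cH:8][n:4](C(F)F)[n:3][n:9]1`? The step drawn here, read from left to right, is a ring closure of an alpha-diazoimine to a 1,2,3-triazole.

What do you have to make? You have to make N4-N3, a new bond between the imine nitrogen and the end of the diazo group. And what do you have to break? Go through the drawing and you will find that no connection between two atoms is lost.

On the left you have an open chain. C5 is the diazo carbon, doubly bonded to N9, and N9 is doubly bonded to the terminal N3. N9 carries the formal plus charge and N3 the formal minus charge. C5 is singly bonded to C8, and C8 is doubly bonded to N4.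

On the right you have a neutral five-membered ring of three nitrogens and two carbons. What becomes of the bonds beside the new one? Draw the ring with alternating single and double bonds: C8-C5 rises to a double bond, and N4-C8 and C5-N9 each drop to a single bond.

What sits at the reacting atoms? C5 bears the methyl ester group, C8 bears one hydrogen, and N4 bears the difluoromethyl group. N3 and N9 bear no substituent.

The two levels differ in how the energy is computed, not in the structures: the geometries are those of B3LYP-D3(BJ)/def2-SVP; electronic energies in the gas phase are used throughout; reaction energies are differences between the reactant and the product, each at its lowest located minimum. The reaction energy of this step is -10.0 kcal/mol at B3LYP-D3(BJ)/def2-SVP, -7.5 kcal/mol at B3LYP-D3(BJ)/def2-TZVP, a shift of +2.5 kcal/mol. Within the class, over 92 counted steps, the median shift is +2.3 kcal/mol, with eight of ten between +1.9 kcal/mol and +2.8 kcal/mol; this step, one of those counted, lies inside that span. With a further step of this class in hand, add 2.3 kcal/mol to its reaction energy at B3LYP-D3(BJ)/def2-SVP to estimate the one at B3LYP-D3(BJ)/def2-TZVP, allowing 0.5 kcal/mol, that span's farthest reach from its median; it is the shift's spread that the margin measures: how near either level comes to the true value is another matter. Applied to this step, the rule turns -10.0 kcal/mol into -7.7 kcal/mol (plus 2.3 kcal/mol); at B3LYP-D3(BJ)/def2-TZVP the calculation gives -7.5 kcal/mol, 0.2 kcal/mol away, inside the margin.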